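The bonds to make and break stand in this drawing, `c1cc(S[C:5]([O:4][CH2:1][CH:7]=[CH2:2])=[S:6])co1>>c1cc(S[C:5](=[O:4])[S:6][CH2:2][CH:7]=[CH2:1])co1`: S6-C2 forms and O4-C1 breaks. Follow the labels around the atoms. C5-O4 rises to a double bond, S6-C5 drops to a single bond, C1-C7 rises to a double bond, and C7-C2 drops to a single bond. The three-carbon chain thus leaves oxygen and ends on sulfur, now attached through its other end. The sulfur atom on the five-membered ring keeps both its bonds as drawn. As drawn, from left to right, this step is a [3,3] rearrangement of an O-allylic thiono compound to the S-allylic thiolo compound, drawn as one step. At the saddle point the reacting atoms form a ring of six atoms, in a boat shape.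

Now, how high is this pass? And when you say "the barrier", which number do you mean? Let us fix our terms. Energies are given in electronic energy at ωB97M-V/def2-TZVP//B3LYP-D3(BJ)/def2-SVP in the gas phase and a barrier is counted from the reactant at its lowest located minimum, unless something else is named. For the saddle point, the calculation gives a barrier of 30.3 kcal/mol in electronic energy above the reactant at its lowest located minimum at ωB97M-V/def2-TZVP//B3LYP-D3(BJ)/def2-SVP in the gas phase.

What happens as you change the kind of energy? Take the vibrations at their zero point into the count, and you arrive at a barrier of 28.8 kcal/mol in electronic energy with zero-point energy above the reactant at its lowest located minimum at ωB97M-V/def2-TZVP//B3LYP-D3(BJ)/def2-SVP in the gas phase. The enthalpy of activation is the enthalpy of the transition state minus the enthalpy of the reactant. Here you find a barrier of 28.5 kcal/mol in enthalpy above the reactant at its lowest located minimum at ωB97M-V/def2-TZVP//B3LYP-D3(BJ)/def2-SVP in the gas phase. Then comes free energy, where the computed value is a barrier of 29.5 kcal/mol in free energy (harmonic, 1 atm) above the reactant at its lowest located minimum at ωB97M-V/def2-TZVP//B3LYP-D3(BJ)/def2-SVP in the gas phase. And the low modes? Their treatment after Grimme brings us to a barrier of 29.3 kcal/mol in free energy (low modes after Grimme, 1 atm) above the reactant at its lowest located minimum at ωB97M-V/def2-TZVP//B3LYP-D3(BJ)/def2-SVP in the gas phase. What about the standard state? Here you read a barrier of 29.3 kcal/mol in free energy (low modes after Grimme, 1 M) above the reactant at its lowest located minimum at ωB97M-V/def2-TZVP//B3LYP-D3(BJ)/def2-SVP in the gas phase. The harmonic counterpart stands at a barrier of 29.5 kcal/mol in free energy (harmonic, 1 M) above the reactant at its lowest located minimum at ωB97M-V/def2-TZVP//B3LYP-D3(BJ)/def2-SVP in the gas phase.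

From where do you count? One molecule enters this step, so there are no two partners to separate. The end of the path offers a starting point of its own, and from there you have a barrier of 30.3 kcal/mol in electronic energy above the minimum at the reactant end of the path at ωB97M-V/def2-TZVP//B3LYP-D3(BJ)/def2-SVP in the gas phase.

Where does the step lead? The smaller basis gives a -14.0 kcal/mol reaction energy in electronic energy between the minima at the two ends of the path at B3LYP-D3(BJ)/def2-SVP in the gas phase. The path ends with a -15.1 kcal/mol reaction energy in electronic energy between the minima at the two ends of the path at ωB97M-V/def2-TZVP//B3LYP-D3(BJ)/def2-SVP in the gas phase.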